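Which bonds are made, and which change, when the two molecules of this step become one? In `COC(=O)[c:3]1[n:8][n:10][cH:6][n:1][n:5]1.c1cncc([C:7]#[CH:4])c1>>COC(=O)[C@@:3]12[N:8]=[N:10][C@@H:6]([N:1]=[N:5]1)[C:7](c1cccnc1)=[CH:4]2`, the methyl ester group sits on C3 and a hydrogen on C6 of the azine ring, while the pyridine ring sits on C7 and a hydrogen on C4 of the alkyne. The step drawn here, read from left to right, is a Diels-Alder reaction of an azine with an alkyne.

The azine `COC(=O)[c:3]1[n:8][n:10][cH:6][n:1][n:5]1` is a six-membered ring of two carbons and four nitrogens. Around that ring run C3, N8, N10, C6, N1 and N5, so the two carbons stand opposite each other and the nitrogens form two adjacent pairs. The alkyne `[CH:4]#[C:7]c1cccnc1` has its triple bond between C7 and the terminal carbon C4. The product `COC(=O)[C@:3]12[CH:4]=[C:7](c3cccnc3)[C@H:6]([N:1]=[N:5]1)[N:10]=[N:8]2` is one bicyclic molecule with C3 and C6 as bridgeheads, linked by three two-atom bridges: N8 and N10, N5 and N1, C4 and C7.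

Two bonds form, C3-C4 and C6-C7. The carbon with the ester group is joined to the hydrogen-bearing end of the alkyne, and the ring carbon with the hydrogen is joined to the end with the pyridine ring. Of the bonds drawn on the reactant side, none is gone on the product side; their order is what changes. C3-N5, C3-N8, N1-C6 and N10-C6 each drop to a single bond. N5-N1 and N8-N10 each rise to a double bond. C4-C7 drops to a double bond.

The level is B3LYP-D3(BJ)/def2-SVP in the gas phase, for geometries and harmonic frequencies too; the two reaction energies told here are taken between the separate, relaxed molecules of the two sides, as the product side's energy less the reactant side's; the class is one in which two molecules become one; the free energies refer to 298.15 K and to ideal gases at 1 atm each; by the entropy term is meant minus the temperature times the step's change of entropy: plus where entropy falls, minus where it rises. The electronic reaction energy of this step, -44.1 kcal/mol, becomes -26.5 kcal/mol in free energy: the correction amounts to +17.6 kcal/mol. One molecule is left where two moved and turned freely, their lost motion now vibration: the entropy term alone comes to +15.5 kcal/mol; what is left of the correction, +2.1 kcal/mol, is zero-point energy and thermal enthalpy. Across all classes, over 30,148 computed steps in which two molecules become one (none larger than 28 non-hydrogen atoms), the median of the corrections is +18.1 kcal/mol and four in five fall between +16.0 kcal/mol and +19.8 kcal/mol; without a class to go by, the rule by the count of molecules gives the estimate: the electronic reaction energy plus 18.1 kcal/mol, with a margin of 2.1 kcal/mol. That count is mostly of cycloadditions, though, and a whole class of any kind can lie outside its margin, often at about 15 kcal/mol. In this one class 182 steps are counted: median correction +17.7 kcal/mol, four fifths of them between +15.7 kcal/mol and +19.3 kcal/mol; the step told here stands inside that range. Knowing the class sharpens the estimate: add 17.7 kcal/mol to the electronic reaction energy of a further step to reach the one in free energy, margin 2.0 kcal/mol, that range's farthest reach from its median, which covers at least four in five of the counted steps; neither margin says how accurate a reaction energy is at this level: each measures the spread of the correction. For this step the estimate by the count of molecules is -26.0 kcal/mol, the computed value -26.5 kcal/mol: 0.5 kcal/mol away, inside the count's margin of 2.1 kcal/mol. With the class's median instead, -44.1 kcal/mol plus 17.7 kcal/mol makes -26.4 kcal/mol, 0.1 kcal/mol away from the computed -26.5 kcal/mol, inside the class's margin of 2.0 kcal/mol; on this step the class's rule is the closer of the two.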